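In `O=[c:1]1[o:2][n:5][c:9](-[c:7]2ccc(-c3cccc(C(F)(F)F)c3)o2)[o:3]1>>O=[C:1]=[O:2].FC(F)(F)c1cccc(-c2cc[c:7]([N:5]=[C:9]=[O:3])o2)c1`, the bonds to be made and broken are these: C7-N5 forms, while C7-C9, N5-O2 and C1-O3 break. The step drawn here, read from left to right, is a loss of carbon dioxide from a dioxazolone to an isocyanate (the Lossen type).

What does each atom of the ring become? The reactant holds a five-membered ring of C1, O2, N5, C9 and O3, with a carbonyl oxygen on C1 and the furan carbon C7 on C9. The furan ring in turn carries a phenyl ring with a trifluoromethyl group. C1 and O2 depart with the carbonyl oxygen as carbon dioxide, and O2-C1 rises to a double bond. N5, C9 and O3 stay with the furan as the isocyanate, where C7 now carries N5, and C9-O3 rises to a double bond.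

How high is the saddle point between these two sides? The saddle point and the minima on both sides were optimised at B3LYP-D3(BJ)/def2-SVP in gas phase, and every further level below is a single point on those structures. Energies are given in electronic energy at B3LYP-D3(BJ)/def2-SVP in the gas phase and a barrier is counted from the reactant at its lowest located minimum, unless something else is named. In the calculation, the reactant faces a 39.9 kcal/mol barrier in electronic energy above the reactant at its lowest located minimum at B3LYP-D3(BJ)/def2-SVP in the gas phase.

And what separates the two ends of the step? The computed answer is a reaction energy that comes to -43.2 kcal/mol in electronic energy between the separate, relaxed molecules of the two sides at B3LYP-D3(BJ)/def2-SVP in the gas phase.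

What does another basis set give on the same structures? Here the reactant faces a 36.0 kcal/mol barrier in electronic energy above the reactant at its lowest located minimum at B3LYP-D3(BJ)/def2-TZVP//B3LYP-D3(BJ)/def2-SVP in the gas phase. Put beside the starting level, with B3LYP-D3(BJ)/def2-SVP as the reference, B3LYP-D3(BJ)/def2-TZVP//B3LYP-D3(BJ)/def2-SVP gives a barrier, counted from the reactant at its lowest located minimum, that is 3.9 kcal/mol lower, in electronic energy in the gas phase. For the two ends of the step, this single point yields a reaction energy that comes to -46.4 kcal/mol in electronic energy between the separate, relaxed molecules of the two sides at B3LYP-D3(BJ)/def2-TZVP//B3LYP-D3(BJ)/def2-SVP in the gas phase.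

Which barrier comes from another functional on that basis set? The step now stands at a 44.4 kcal/mol barrier in electronic energy above the reactant at its lowest located minimum at PBE0-D3(BJ)/def2-TZVP//B3LYP-D3(BJ)/def2-SVP in the gas phase. Beside the starting level, with B3LYP-D3(BJ)/def2-SVP as the reference, PBE0-D3(BJ)/def2-TZVP//B3LYP-D3(BJ)/def2-SVP gives a barrier, counted from the reactant at its lowest located minimum, that is 4.5 kcal/mol higher, in electronic energy in the gas phase. The two ends of the step are now separated by a reaction energy that comes to -38.5 kcal/mol in electronic energy between the separate, relaxed molecules of the two sides at PBE0-D3(BJ)/def2-TZVP//B3LYP-D3(BJ)/def2-SVP in the gas phase.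

And a level that differs from the starting one in functional and basis set alike? On the same structures, the step stands at a 41.8 kcal/mol barrier in electronic energy above the reactant at its lowest located minimum at ωB97X-D/6-311+G(d,p)//B3LYP-D3(BJ)/def2-SVP in the gas phase. The two ends of the step come out with a reaction energy that comes to -46.4 kcal/mol in electronic energy between the separate, relaxed molecules of the two sides at ωB97X-D/6-311+G(d,p)//B3LYP-D3(BJ)/def2-SVP in the gas phase. Set beside the starting level once more, with B3LYP-D3(BJ)/def2-SVP as the reference, ωB97X-D/6-311+G(d,p)//B3LYP-D3(BJ)/def2-SVP gives a barrier, counted from the reactant at its lowest located minimum, that is 1.9 kcal/mol higher, in electronic energy in the gas phase.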